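`C/[CH:2]=[N+:6](/C)[O-:8].NC(=O)[CH:5]=[CH2:1]>>C[C@@H:2]1[N:6](C)[O:8][CH2:1][C@H:5]1C(N)=O`

`CC/[CH:2]=[N+:6](/C)[O-:8].NC(=O)[CH:5]=[CH2:1]>>CC[C@H:2]1[N:6](C)[O:8][CH2:1][C@@H:5]1C(N)=O`

One class holds both reactions shown: taken from left to right as drawn, either one is a 1,3-dipolar cycloaddition of a nitrone to an alkene.

The single change between the two reactions lies on C2: the methyl member carries a methyl group there, the ethyl member an ethyl group. The left-hand side of each reaction holds two molecules. One is the nitrone, with a double bond C2-N6, a positive formal charge on N6 and a negative formal charge on O8, which is bonded to N6. The other is the alkene, with a double bond C5-C1 and a carbamoyl group on C5. The right-hand side of each reaction holds one molecule, a ring of five atoms: C2, N6, O8, C1 and C5. Two bonds form, C2-C5 and O8-C1, and these close the ring. C2-N6 drops to a single bond, and C5-C1 drops to a single bond. The formal charges on N6 and O8 are gone from the right-hand side. The changed group sits directly on C2 on both sides, and C2 is an atom whose bonds change. On the right-hand side, C2 is a ring atom bonded to N6 and C5. In the ethyl member, the methylene carbon of the group is bonded to C2, and the terminal carbon stands one bond beyond it.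

Lower means more negative or less positive, and a lower member is named only where the two differ by more than 1.0 kcal/mol; reactants and products keep the structures optimised at B3LYP-D3(BJ)/def2-SVP, at whichever level their energy is computed; a reaction energy is, for both members, the difference between the separate, relaxed molecules of the two sides, left-hand side subtracted from right-hand side; the four reaction energies are electronic energies, computed for the gas phase. The methyl member's reaction energy at M06-2X/def2-TZVP amounts to -29.9 kcal/mol, the ethyl member's to -30.8 kcal/mol; the two differ by 0.9 kcal/mol: too close to call. Taken at ωB97M-V/def2-TZVP, the reaction energy is -31.1 kcal/mol in the methyl member's case and -32.2 kcal/mol in the ethyl member's: a difference of 1.1 kcal/mol, and the ethyl member lies lower. The ethyl member's reaction energy less the methyl member's equals the energy of an exchange on paper, in which the ethyl member's reaction runs forwards and the methyl member's backwards. Between M06-2X/def2-TZVP and ωB97M-V/def2-TZVP the shifts in reaction energy are -1.2 kcal/mol for the methyl member, -1.4 kcal/mol for the ethyl member; the difference reads -0.9 kcal/mol at M06-2X/def2-TZVP and -1.1 kcal/mol at ωB97M-V/def2-TZVP and so changes by 0.2 kcal/mol. In this class, where 278 pairs of 342 reactions are counted, a pair's difference changes by a median of 0.4 kcal/mol, against 1.5 kcal/mol for a reaction energy alone, both as sizes; in eight pairs out of ten the change is 0.6 kcal/mol or less; of 182 pairs with a lower member at M06-2X/def2-TZVP, that member is still the lower at ωB97M-V/def2-TZVP in 168, the other one in none, and the call is too close in 14; this pair is one of the pairs counted for the class. Looking ahead to the next pair of this class, the difference at M06-2X/def2-TZVP serves as the estimate at ωB97M-V/def2-TZVP, to within 0.6 kcal/mol eight times out of ten; in 168 of the 182 ranked pairs the lower member stays the same; single reaction energies are shifted at least twice as much, 1.5 kcal/mol against 0.4 kcal/mol in the median; agreement between the two settings is counted; the accuracy of either level is a separate matter. This pair: a change of 0.2 kcal/mol in the difference, within the 0.6 kcal/mol that covers eight pairs in ten; no ranking can be given at M06-2X/def2-TZVP; at ωB97M-V/def2-TZVP the ethyl member is the lower.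

How often such an estimate holds was counted on some computed cases of the class; for further cases it may hold less often.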